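`C[B:8](C)[CH2:1]/[CH:3]=[CH:6]/C(F)(F)F`

B8 carries two methyl groups and is bonded to C1, a methylene carbon. C1 is joined to C3, which carries one hydrogen and is double-bonded to C6. C6 bears the trifluoromethyl group and one hydrogen. The step as drawn is `C[B:8](C)[CH2:1]/[CH:3]=[CH:6]/C(F)(F)F>>C[B:8](C)[C@H:6](C(F)(F)F)[CH:3]=[CH2:1]`. As drawn, from left to right, this step is a 1,3-borotropic shift of an allylboron compound. B8-C6 forms and B8-C1 breaks. C3-C6 drops to a single bond and C1-C3 rises to a double bond. In the drawn product, C6 carries B8, the trifluoromethyl group and a vinyl group made of C3 and C1.

From the structures one would expect one transition state and no intermediate, with B8 bridging C1 and C6. The forecaster reasoned that the empty orbital on boron could overlap with the pi system while B8 stayed attached to C1. It reasoned that the trifluoromethyl group would weaken the attraction between boron and C6, so B8-C1 should loosen ahead of any gain at B8-C6. The forecaster expected the product to lie above the reactant, and that bias should place the transition state late. The same bias and the electron-poor alkene should push the barrier somewhat above that of the parent case.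

In what follows, energies are given in electronic energy at B3LYP-D3(BJ)/def2-SVP in the gas phase, unless something else is named, and a barrier is counted from the minimum at the reactant end of the path. Throughout, the bond orders are of Wiberg's kind, in the IAO basis and the charges are IAO charges. On the shape of the path, the blind forecast that the path would run in one stage holds: along the path the bonds change in one stage. Start with the two bonds at boron, B8-C6 and B8-C1: at 26% of the stretch of the path in which the bonds change the electronic energy at B3LYP-D3(BJ)/def2-SVP in the gas phase is 7.2 kcal/mol above the minimum at the reactant end of the path, with B8-C6 at 2.53 Å (bond order 0.15), B8-C1 at 1.61 Å (0.90). Where does the transition state lie? The transition state comes at 59% of the stretch of the path in which the bonds change. The blind forecast that the transition state would be late does not hold: judged by how far the bond changes have come, the transition state is central. For the height of the path, the calculation gives a 13.9 kcal/mol barrier in electronic energy above the minimum at the reactant end of the path at B3LYP-D3(BJ)/def2-SVP in the gas phase. Beside that value stands a 12.4 kcal/mol barrier in electronic energy above the minimum at the reactant end of the path at ωB97M-V/def2-TZVP//B3LYP-D3(BJ)/def2-SVP in the gas phase. The blind forecast of 17.0 kcal/mol for the barrier in electronic energy above the minimum at the reactant end of the path at B3LYP-D3(BJ)/def2-SVP in the gas phase was 3.1 kcal/mol too high. Along the stretch, B8-C6 is half changed at 56% of the stretch of the path in which the bonds change, and B8-C1 is half changed at 65% of that stretch. The sequence of the two boron bonds: the blind forecast that B8-C1 would change before B8-C6 along the path has the numbers leaning against it: they put B8-C6 ahead, though not by enough on every measure for a firm call. Next, look again at B8-C6 and B8-C1: at 75% of the stretch of the path in which the bonds change the electronic energy at B3LYP-D3(BJ)/def2-SVP in the gas phase is 10.8 kcal/mol above the minimum at the reactant end of the path, with B8-C6 at 1.67 Å (bond order 0.76), B8-C1 at 2.13 Å (0.34). The point at 75% of that stretch is not the path's end: its energy stands 12.1 kcal/mol above the minimum at the product end of the path. The calculation gives a reaction energy of -1.3 kcal/mol in electronic energy between the minima at the two ends of the path at B3LYP-D3(BJ)/def2-SVP in the gas phase.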